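`N#C[C:7]#[N+:9][O-:4].COC(=O)C1=CC(=O)[CH:3]=[CH:8]C1=O`

Bonds to make: C7-C8 and O4-C3, in `N#C[C:7]#[N+:9][O-:4].COC(=O)C1=CC(=O)[CH:3]=[CH:8]C1=O>>COC(=O)C1=CC(=O)[C@H:3]2[O:4][N:9]=[C:7](C#N)[C@H:8]2C1=O`. C7 carries the cyano group and is tied to N9, which carries O4. C3 and C8 form the ring double bond that has no ester group on it. C8-C3 drops to a single bond. C7-N9 is drawn triple on the left and double on the right. N9-O4 is drawn single on both sides and ends up inside the new ring. The product carries a five-membered ring of C3, O4, N9, C7 and C8, fused to the old ring at C8-C3. The step drawn here, read from left to right, is a 1,3-dipolar cycloaddition of a nitrile oxide to an alkene.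

Open for me: how high is the barrier? In which kind of energy? Counted from where?

Baseline for these notes: energies are given in electronic energy at ωB97M-V/def2-TZVP//B3LYP-D3(BJ)/def2-SVP in the gas phase and a barrier is counted from the separated molecules, unless something else is named. On that footing the calculation gives a barrier of 11.8 kcal/mol at ωB97M-V/def2-TZVP//B3LYP-D3(BJ)/def2-SVP in the gas phase, in electronic energy, above the separated molecules.

Now walk through the kinds of energy, one term at a time. Zero-point energy comes in next: the barrier, counted from the separated molecules, moves by 0.1 kcal/mol when electronic energy with zero-point energy takes the place of electronic energy at B3LYP-D3(BJ)/def2-SVP in the gas phase: the two values count as about the same. Enthalpy is the next stop: the barrier, counted from the separated molecules, moves by 0.5 kcal/mol when enthalpy takes the place of electronic energy at B3LYP-D3(BJ)/def2-SVP in the gas phase: the two values count as about the same. The free energy of activation is the free-energy difference between the transition state and the starting point of the count, the quantity that enters the rate constant. With harmonic modes the computed value is a barrier of 22.8 kcal/mol at ωB97M-V/def2-TZVP//B3LYP-D3(BJ)/def2-SVP in the gas phase, in free energy (harmonic, 1 atm), above the separated molecules. Written as a shift, the barrier, counted from the separated molecules, rises by 11.0 kcal/mol when free energy (harmonic, 1 atm) takes the place of electronic energy at B3LYP-D3(BJ)/def2-SVP in the gas phase. Treating low modes after Grimme gives a barrier of 23.7 kcal/mol at ωB97M-V/def2-TZVP//B3LYP-D3(BJ)/def2-SVP in the gas phase, in free energy (low modes after Grimme, 1 atm), above the separated molecules. The standard state is the remaining switch in these notes. Harmonic again, the count arrives at a barrier of 20.9 kcal/mol at ωB97M-V/def2-TZVP//B3LYP-D3(BJ)/def2-SVP in the gas phase, in free energy (harmonic, 1 M), above the separated molecules. With low modes after Grimme, the same standard state brings a barrier of 21.8 kcal/mol at ωB97M-V/def2-TZVP//B3LYP-D3(BJ)/def2-SVP in the gas phase, in free energy (low modes after Grimme, 1 M), above the separated molecules.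

Every number so far starts from the separated molecules. The two partners also sit in a complex at the reactant end of the path, and that minimum is a starting point of its own. Back in bare electronic energy, the calculation has a barrier of 17.2 kcal/mol at ωB97M-V/def2-TZVP//B3LYP-D3(BJ)/def2-SVP in the gas phase, in electronic energy, above the complex of the two partners. Free energy from this zero, harmonic, comes out as a barrier of 18.2 kcal/mol at ωB97M-V/def2-TZVP//B3LYP-D3(BJ)/def2-SVP in the gas phase, in free energy (harmonic, 1 M), above the complex of the two partners. How far apart do the two zeros lie? Counted from the complex of the two partners the barrier in electronic energy at B3LYP-D3(BJ)/def2-SVP in the gas phase is 7.7 kcal/mol higher than counted from the separated molecules. The depth of the complex is no sharp number here: in a double-zeta basis close partners borrow each other's basis functions, and that lowers both the complex and the transition state by a few kcal/mol against the separated molecules.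

Where does the step lead? The path closes with a -23.6 kcal/mol reaction energy at B3LYP-D3(BJ)/def2-SVP in the gas phase, in electronic energy, between the minima at the two ends of the path. The calculation also returns a -36.6 kcal/mol reaction energy at ωB97M-V/def2-TZVP//B3LYP-D3(BJ)/def2-SVP in the gas phase, in electronic energy, between the minima at the two ends of the path.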